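I start from the drawing: `C[C:1]([CH3:6])=[CH:5][C-:3](C)[N+:9]#[C:10]C(F)F>>C[C:1](=[CH2:6])/[CH:5]=[C:3](C)\[N:9]=[CH:10]\C(F)F`

C3 carries a methyl group and the formal negative charge. It is bonded to N9, which carries the formal positive charge. N9 is triple-bonded to C10, and C10 carries the difluoromethyl group. On its other side, C3 is joined to C5, and C5 is double-bonded to C1. C1 carries a methyl group and also C6, the methyl carbon that bears H6.

As drawn, from left to right, this step is a [1,6] shift of hydrogen from a methyl group, cis to the dipole on the far carbon of the vinyl group, to the nitrile carbon of a C-vinyl nitrile ylide, giving a 2-azatriene.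

H6 is the atom that travels. H6-C6 breaks and H6-C10 forms. In the product, C6-C1 rises to a double bond, C5-C3 rises to a double bond, C1-C5 drops to a single bond, and N9-C10 drops to a double bond.

How high is the saddle point between these two structures? Which number do I call the barrier? Does it stay one number when the kind of energy changes? From where do I count it? I fix my ground now.

The setting, unless another is named: electronic energy, ωB97M-V/def2-TZVP//B3LYP-D3(BJ)/def2-SVP, the gas phase, with a barrier measured from the reactant at its lowest located minimum.

On that ground, the step has a 15.9 kcal/mol barrier above the reactant at its lowest located minimum, in electronic energy at ωB97M-V/def2-TZVP//B3LYP-D3(BJ)/def2-SVP in the gas phase.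

Now I walk through the kinds of energy, one at a time. Zero-point energy comes next, and with it the step has a 13.2 kcal/mol barrier above the reactant at its lowest located minimum, in electronic energy with zero-point energy at ωB97M-V/def2-TZVP//B3LYP-D3(BJ)/def2-SVP in the gas phase. Enthalpy is my next stop, where I find a 12.5 kcal/mol barrier above the reactant at its lowest located minimum, in enthalpy at ωB97M-V/def2-TZVP//B3LYP-D3(BJ)/def2-SVP in the gas phase. Then free energy, where the step has a 14.0 kcal/mol barrier above the reactant at its lowest located minimum, in free energy (harmonic, 1 atm) at ωB97M-V/def2-TZVP//B3LYP-D3(BJ)/def2-SVP in the gas phase.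

In the treatment after Grimme, each vibration's entropy lies between that of a harmonic oscillator and that of a free rotor, the softer the vibration the closer to the rotor, while zero-point energy and enthalpy stay harmonic. With that treatment I get a 13.9 kcal/mol barrier above the reactant at its lowest located minimum, in free energy (low modes after Grimme, 1 atm) at ωB97M-V/def2-TZVP//B3LYP-D3(BJ)/def2-SVP in the gas phase.

The standard state is the last change of this kind. Here I have a 14.0 kcal/mol barrier above the reactant at its lowest located minimum, in free energy (harmonic, 1 M) at ωB97M-V/def2-TZVP//B3LYP-D3(BJ)/def2-SVP in the gas phase and a 13.9 kcal/mol barrier above the reactant at its lowest located minimum, in free energy (low modes after Grimme, 1 M) at ωB97M-V/def2-TZVP//B3LYP-D3(BJ)/def2-SVP in the gas phase.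

Next, the starting point. The reactant is a single molecule. The minimum at the reactant end of the path is a starting point of its own. That zero gives a 15.9 kcal/mol barrier above the minimum at the reactant end of the path, in electronic energy at ωB97M-V/def2-TZVP//B3LYP-D3(BJ)/def2-SVP in the gas phase.

Where does the step lead? The path has a -16.6 kcal/mol reaction energy between the minima at the two ends of the path, in electronic energy at B3LYP-D3(BJ)/def2-SVP in the gas phase. The step has a -22.8 kcal/mol reaction energy between the minima at the two ends of the path, in electronic energy at ωB97M-V/def2-TZVP//B3LYP-D3(BJ)/def2-SVP in the gas phase.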